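Question: for the addition `[Cl:4][C:3][Cl:9].C[C:7]#[C:8]C>>C[C:7]1=[C:8](C)[C@:3]1([Cl:4])[Cl:9]`, what did a forecast made from the structures alone say about the barrier, the two new bonds and the place of the saddle point, and what does the calculation give for each?

The forecaster could see the two drawn reactants, the drawn product, the list of bonds that change, and the method and medium asked about. It could see no energy, no optimised geometry and no bond order. To name the molecules: partner A is `[Cl:4][C:3][Cl:9]`, which bears C3, Cl4 and Cl9, and partner B is `C[C:7]#[C:8]C`, which bears C7 and C8. As drawn, C3 carries the two chlorine atoms Cl4 and Cl9 and nothing else, while C7 and C8 are joined by a triple bond and each bears a methyl group. In the product C3 is bonded to both C7 and C8, so a three-membered ring has closed, and the bond inside it that was triple is drawn double.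

The forecaster reasoned that the lone pairs of the chlorine atoms feed the empty orbital on the carbene carbon, so that a real barrier should remain. It thought the methyl groups would help the attack on the triple bond only slightly. The forecaster judged a triple bond to be a poorer target than a double bond, so it expected the barrier to lie somewhat above that of an alkene. On geometry, the forecaster pictured a sideways approach with the empty orbital aimed at the pi bond, so that one new bond should be tighter than the other. Since the two alkyne carbons are alike, it expected this unevenness to be moderate. The forecaster argued that both contacts would still be much longer than the ring bonds of the product, and that the saddle point should therefore come early on a strongly energy-releasing path.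

Now the calculation, geometry first. The optimised saddle point has C3-C7 at 2.28 Å at the transition state, against C3-C7 at 1.45 Å at the product end of the path. The blind forecast of 2.20 Å for C3-C7 at the transition state is 0.08 Å shorter than the calculated value and counts as a hit. The other contact of C3 appears as C3-C8 at 2.61 Å. For this second distance, the forecast of 2.50 Å for C3-C8 is 0.11 Å shorter than the calculated value and counts as a hit.

How far have the bonds come at that point? A convention is needed here: bond orders are Wiberg bond orders in the IAO basis and charges are IAO charges, at B3LYP-D3(BJ)/def2-SVP. In the computed structure, the bond order of C3-C7 at the transition state, 0.22, and that of C3-C8, 0.20, are about the same. Expressed as progress, the two forming bonds have made 13% of their change in bond order on average at the transition state. The former triple bond shows a C7-C8 bond order of 2.54. Charge has moved as well: partner A has taken up 0.19 e of charge at the transition state. As to where the saddle point lies on the path, the blind forecast that the transition state would be early holds: the saddle point is early.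

Last, the energies, with their convention: the level is ωB97M-V/def2-TZVP//B3LYP-D3(BJ)/def2-SVP in the gas phase and the energies are given in electronic energy, unless something else is named; a barrier is counted from the complex of the two partners. The whole step ends with a reaction energy in electronic energy between the minima at the two ends of the path at ωB97M-V/def2-TZVP//B3LYP-D3(BJ)/def2-SVP in the gas phase that comes to -65.4 kcal/mol. The choice of method can be followed on the fixed geometries: with the saddle point and the minima on both sides kept as optimised at B3LYP-D3(BJ)/def2-SVP, the barrier in electronic energy above the complex of the two partners in the gas phase comes to 0.4 kcal/mol at B3LYP-D3(BJ)/def2-SVP, 0.1 kcal/mol at M06-2X/6-31G(d), 1.2 kcal/mol at M06-2X/def2-TZVP, 1.5 kcal/mol at ωB97X-D/6-311+G(d,p) and 1.7 kcal/mol at ωB97M-V/def2-TZVP. The blind forecast of 9.0 kcal/mol for the barrier in electronic energy above the complex of the two partners at ωB97M-V/def2-TZVP//B3LYP-D3(BJ)/def2-SVP in the gas phase lies 7.3 kcal/mol over the calculated value.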